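`COC(=O)[N:2]=[N+:8]=[N-:9].FC(F)C[C:1]#[CH:6]>>COC(=O)[n:2]1[n:8][n:9][c:1](CC(F)F)[cH:6]1`

`COC(=O)[N:2]=[N+:8]=[N-:9].FC(F)(F)OC[C:1]#[CH:6]>>COC(=O)[n:2]1[n:8][n:9][c:1](COC(F)(F)F)[cH:6]1`

Read from left to right, both reactions drawn here are of one class: each is a 1,3-dipolar cycloaddition of an azide to an alkyne.

The azide is the same in both reactions: a methyl ester group with its carbonyl carbon bonded straight to N2, then the chain N2, N8, N9, with the formal plus charge on N8 and the formal minus charge on N9. The other partner in each is a terminal alkyne. C6 is the end carbon and carries a hydrogen; C1 is the inner carbon and carries a methylene group. In the difluoromethyl member and the trifluoromethoxy member alike, two bonds form: N2-C6 and N9-C1. No bond breaks as drawn. C6-C1, a triple bond in the alkyne, is a ring bond in the product.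

What differs is the group on that methylene carbon. In the difluoromethyl member, the methylene carbon holds a carbon bearing two fluorines and a hydrogen. In the trifluoromethoxy member, it holds an oxygen, and that oxygen holds a carbon bearing three fluorines. Either way the changed group sits one atom away from C1, and none of its atoms forms or breaks a bond.

Each product has a five-membered ring of three nitrogens and two carbons, a triazole. The ester group stays on N2, C6 keeps its hydrogen, and the side chain stays on C1.

A gap is called only where it is larger than 1.0 kcal/mol; the numbers compared are electronic energies in the gas phase; both levels are asked on one set of geometries, optimised at B3LYP-D3(BJ)/def2-SVP; either member's barrier starts from the separated molecules.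

At M06-2X/def2-TZVP, the difluoromethyl member has a barrier of 23.5 kcal/mol and the trifluoromethoxy member one of 21.7 kcal/mol; between the two lies a gap of 1.8 kcal/mol, the trifluoromethoxy member being the lower.

The difluoromethyl member comes to a barrier of 20.8 kcal/mol at ωB97M-V/def2-TZVP, the trifluoromethoxy member to one of 19.0 kcal/mol; the trifluoromethoxy member's is the lower by 1.8 kcal/mol.

The change from M06-2X/def2-TZVP to ωB97M-V/def2-TZVP moves the difluoromethyl member's barrier by -2.7 kcal/mol and the trifluoromethoxy member's by -2.7 kcal/mol; the gap, the trifluoromethoxy member's barrier less the difluoromethyl member's, stays at -1.8 kcal/mol: no move, to the tenth.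

With 420 pairs of 327 reactions of this class counted, a barrier's move has a median size of 2.6 kcal/mol, a gap's move one of 0.1 kcal/mol, and eight of ten gaps move by no more than 0.3 kcal/mol; among the 229 pairs with a called gap at M06-2X/def2-TZVP the order is the same at ωB97M-V/def2-TZVP for 217, the other way round for none and too close to call for 12; this pair is one of those counted.

Where a further pair of the class comes in, the gap at ωB97M-V/def2-TZVP is usually found within 0.3 kcal/mol of the gap at M06-2X/def2-TZVP; against a gap's 0.1 kcal/mol, a barrier's own median move is 2.6 kcal/mol: twice as much or more; these numbers are on the change of level alone, not on how true either level is.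

Worked on this pair: a move of 0.0 kcal/mol, within the 0.3 kcal/mol that eight of ten keep; the pair's order holds: the trifluoromethoxy member has the lower barrier at M06-2X/def2-TZVP and at ωB97M-V/def2-TZVP.

How often such an estimate holds was counted on some computed cases of the class; for further cases it may hold less often.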